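`C[C:4](C)([C:3]#[CH:7])[O:6][S@@:2](=O)c1cccnc1`

Five reacting atoms form the ring in which the bonds change at the transition state: S2, O6, C4, C3 and C7. The step as drawn is `C[C:4](C)([C:3]#[CH:7])[O:6][S@@:2](=O)c1cccnc1>>C[C:4](C)=[C:3]=[CH:7][S:2](=O)(c1cccnc1)=[O:6]`. As drawn, from left to right, this step is a [2,3] rearrangement of a propargyl sulfinate to an allenyl sulfone. On the left, C4 is a tertiary carbon: it carries two methyl groups, the alkyne carbon C3 and the oxygen O6. O6 links C4 to S2, and S2 also bears a second oxygen, doubly bonded, and a pyridine ring. C3 is triply bonded to C7, the terminal carbon, which carries a hydrogen. On the right, C4, C3 and C7 form a chain of cumulated double bonds, and S2 carries two doubly bonded oxygens, the pyridine ring and C7. The drawing therefore demands a new bond and the loss of an old one: C7-S2 forms and C4-O6 breaks. In the same step C3-C4 rises to a double bond, O6-S2 rises to a double bond, and C7-C3, triple on the left, is double on the right. Two matters stay open: where the transition state stands, and how the changes in C4-O6 and C7-S2 are ordered.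

For the energies, unless something else is named, an energy here is an electronic energy at B3LYP-D3(BJ)/def2-SVP in the gas phase and a barrier is counted from the minimum at the reactant end of the path. For the bonds, the bond orders are of Wiberg's kind, in the IAO basis.

Where does the transition state lie? 39% of the stretch of the path in which the bonds change lies before the transition state. The atoms to watch are C7 and S2, which must meet, and C4 and O6, which must part. 39% into the stretch of the path in which the bonds change, the electronic energy at B3LYP-D3(BJ)/def2-SVP in the gas phase stands at 29.9 kcal/mol above the minimum at the reactant end of the path; C7-S2 is 2.40 Å long (bond order 0.26), C4-O6 is 1.95 Å long (0.41). The calculation puts the climb at a barrier of 29.9 kcal/mol in electronic energy above the minimum at the reactant end of the path at B3LYP-D3(BJ)/def2-SVP in the gas phase. Beside it stands a barrier of 30.4 kcal/mol in electronic energy above the minimum at the reactant end of the path at ωB97M-V/def2-TZVP//B3LYP-D3(BJ)/def2-SVP in the gas phase.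

How far has each of C7-S2 and C4-O6 come at the transition state? At the transition state, C7-S2 is less advanced than C4-O6. And how does that place the transition state as a whole, on the scale from early to late? At the transition state the two forming and breaking bonds stand, on average, at 45% of their change in bond order; under 40% counts as early and over 60% as late, so it is central; the per cent of the stretch measures something else, the place on the way.

Do C4-O6 and C7-S2 change together, or one after the other? Along the path C4-O6 changes before C7-S2. C4-O6 has made half of its change by 36% of the stretch of the path in which the bonds change, and C7-S2 has made half of its change by 52% of that stretch. Along the path the bonds change in one stage.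

The same two pairs, C7 with S2 and C4 with O6, are read once more. 76% into the stretch of the path in which the bonds change, the electronic energy at B3LYP-D3(BJ)/def2-SVP in the gas phase stands at 20.6 kcal/mol above the minimum at the reactant end of the path; C7-S2 is 2.05 Å long (bond order 0.57), C4-O6 is 2.27 Å long (0.11). From the point at 76% of that stretch the energy has 22.3 kcal/mol yet to fall to the minimum at the product end of the path. The calculation gives a -1.7 kcal/mol reaction energy in electronic energy between the minima at the two ends of the path at B3LYP-D3(BJ)/def2-SVP in the gas phase. Oxidised sulfur needs a larger basis than def2-SVP. With the geometries unchanged, a better level, ωB97M-V/def2-TZVP, gives this step a reaction energy of -13.3 kcal/mol.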